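What happens to the bonds in `COC(=O)C[C:2]#[N+:7][S-:5].C[C:6]#[C:4]C(F)(F)F>>COC(=O)C[c:2]1[n:7][s:5][c:6](C)[c:4]1C(F)(F)F`, and how high is the barrier of this step?

C2-C4 and S5-C6 are the two bonds that have to form, and no bond breaks outright. C2-N7 and C4-C6 are drawn as triple bonds and end up as bonds of the new ring. As drawn, from left to right, this step is a 1,3-dipolar cycloaddition of a nitrile sulfide to an alkyne. Partner A is `COC(=O)C[C:2]#[N+:7][S-:5]`, which bears C2, S5 and N7, and partner B is `C[C:6]#[C:4]C(F)(F)F`, which bears C4 and C6. The product is a five-membered ring. C2 carries a methylene group that leads on to the ester group, C4 carries the trifluoromethyl group, and C6 carries a methyl group. S5 is the terminal atom of partner A and bears the formal negative charge, while N7 bears the formal positive one.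

Three questions are open. How far have the two new bonds come at the saddle point? Which partner gives electrons? How high is the climb, and where does the step end?

By bond order is meant the Wiberg bond order in the IAO basis, by charge the IAO charge, at B3LYP-D3(BJ)/def2-SVP. The optimised structure of the saddle point has C2-C4 at 2.37 Å and S5-C6 at 2.72 Å at the transition state. The finished ring has a C2-C4 distance of 1.44 Å at the product end of the path and an S5-C6 distance of 1.73 Å. Measured by bond order, C2-C4 has covered 17% of the way to its product bond order at the transition state, and S5-C6 has covered 19% of the way to its product bond order. S5-C6 and C2-C4 are about equally far along at the transition state. The two bonds drawn as triple bonds stand at C2-N7 with a bond order of 2.24 at the transition state and C4-C6 with a bond order of 2.51. The saddle point is early, and the path runs in one stage.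

Now the flow of electrons between the partners. Partner A has given up 0.10 e of charge at the transition state, and partner B has taken up 0.10 e of charge at the transition state. Within partner A, S5 carries -0.14 e on S5 at the reactant end of the path and 0.02 e on S5 at the transition state. The frontier orbitals of the two partners give a second view: the gap from the HOMO of partner B to the LUMO of partner A at B3LYP-D3(BJ)/def2-SVP, 7.6 eV, is larger than the gap from the HOMO of partner A to the LUMO of partner B at B3LYP-D3(BJ)/def2-SVP, 5.9 eV.

That leaves the energies. The level is ωB97X-D/def2-TZVP//B3LYP-D3(BJ)/def2-SVP in the gas phase and the energies are given in free energy (low modes after Grimme, 1 atm), unless something else is named; a barrier is counted from the separated molecules. The calculation gives a barrier in free energy (low modes after Grimme, 1 atm) above the separated molecules at ωB97X-D/def2-TZVP//B3LYP-D3(BJ)/def2-SVP in the gas phase that comes to 24.8 kcal/mol. The step ends with a -68.5 kcal/mol reaction energy in free energy (low modes after Grimme, 1 atm) between the separate, relaxed molecules of the two sides at ωB97X-D/def2-TZVP//B3LYP-D3(BJ)/def2-SVP in the gas phase.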